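Which bonds have to be made and broken in `C[N+:4]([C-:8](C1CCC1)[CH:3]=[CH2:9])=[CH2:6]>>C[N:4]1[C:8](C2CCC2)=[CH:3][CH2:9][CH2:6]1`? One bond is new on the right: C6-C9, which joins the methylene end on nitrogen to the methylene end of the vinyl group. No two atoms bonded on the left stand apart on the right, and no bond is broken outright. Three drawn bond orders change as well: N4-C6 drops to a single bond, C3-C9 drops to a single bond, and C8-C3 rises to a double bond.

As drawn, from left to right, this step is a 1,5-electrocyclisation of a C-vinyl azomethine ylide.

What is the molecule on the left? It is an open chain, neutral overall, with two formal charges side by side. N4 bears the positive charge and holds C6 by a double bond, and C8 bears the negative charge. C3 and C9 make up the vinyl group on C8.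

What is the molecule on the right? It is a neutral five-membered ring of N4, C8, C3, C9 and C6, and neither formal charge remains. Its one double bond stands at C8, the ring carbon bonded to nitrogen.

What sits at the reacting atoms? C8 bears a cyclobutyl group and N4 a methyl group. C3 has one hydrogen, and C6 and C9 are methylene carbons with two hydrogens each.

The geometries, the harmonic frequencies and the energies all come from one level, B3LYP-D3(BJ)/def2-SVP in the gas phase; throughout this class one molecule becomes another; for both reaction energies the reactant side's energy is taken off the product side's: a difference between the reactant and the product, each at its lowest located minimum; each species counts as an ideal gas at 1 atm, 298.15 K. A correction of +2.5 kcal/mol leads from this step's reaction energy of -41.9 kcal/mol in electronic energy to -39.4 kcal/mol in free energy. By itself the entropy term is +1.1 kcal/mol: no molecule is gained or lost, so little free motion is traded for vibration or back; the remaining +1.4 kcal/mol of the correction comes from zero-point energy and thermal enthalpy. Over all 14,077 computed steps in which one molecule becomes another, whatever their class, none larger than 26 non-hydrogen atoms, the corrections centre on a median of 0.0 kcal/mol, with four in five between -1.7 kcal/mol and +2.8 kcal/mol; where no class is known, nothing is added to the electronic reaction energy; keep a margin of 2.8 kcal/mol. Within the class, over 124 counted steps, the correction has its median at +2.7 kcal/mol; +2.1 kcal/mol to +3.2 kcal/mol holds four of five; the step told here stands inside that range. For a further step of the class: add 2.7 kcal/mol to its electronic reaction energy to obtain the one in free energy; margin 0.6 kcal/mol, as far as that range reaches from the median; what the margin covers is the correction's spread, not the error of a reaction energy. On this step the coarser rule adds nothing: -41.9 kcal/mol against -39.4 kcal/mol computed, 2.5 kcal/mol apart, inside the coarser rule's margin of 2.8 kcal/mol. With the class known, -41.9 kcal/mol plus 2.7 kcal/mol comes to -39.2 kcal/mol, which leaves 0.2 kcal/mol to the computed -39.4 kcal/mol, inside the class's margin of 0.6 kcal/mol; of the two the class's rule lands nearer.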